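To make and to break in `COC(=O)C[CH2:2][N+:7]#[C-:8]>>COC(=O)C[CH2:2][C:8]#[N:7]`: C2-C8 forms, C2-N7 breaks. As drawn, from left to right, this step is a rearrangement of an isocyanide to a nitrile.

Note to self, reading the reactant from the methyl end. A methoxy group sits on a carbonyl carbon, and this is a methyl ester. Then comes an unlabelled methylene, then the methylene C2, then N7, then C8. The chain ends in the isocyano group, the pair N7 and C8, drawn with a triple bond between them. N7 carries the formal plus charge and C8 the formal minus charge. N7 has two neighbours, C2 and C8. C8 has N7 as its one neighbour and carries no hydrogen.

Now the product, same reading. The methyl ester and the unlabelled methylene are as they were, and C2 is still there, but the end of the chain reads the other way round: C2, then C8, then N7. That is a cyano group, drawn with a triple bond between C8 and N7, and no atom in this molecule carries a formal charge. C8 now has two neighbours, C2 and N7. N7 is the terminal atom, with C8 as its one neighbour.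

What the reacting atoms bear, as drawn. C2 has two hydrogens and the unlabelled methylene on both sides of the arrow, and it is an unbranched chain carbon. The ester carbonyl carbon stands one methylene away from C2, and the ester group is drawn identically on both sides. N7 and C8 bear no substituent at all beyond C2 and each other. Neither molecule contains a ring.

Quick bookkeeping: both sides have five carbons, seven hydrogens, one nitrogen and two oxygens. One bond forms and one breaks, and the two share the atom C2, with C8 at the other end of the new bond and N7 at the other end of the lost one. The pair N7 and C8 stays bonded on both sides of the arrow. The change is which of the two holds C2.

At B3LYP-D3(BJ)/def2-SVP in the gas phase: electronic energies, counted from the minimum at the reactant end of the path; a bond's progress is the share made of its change in Wiberg bond order between the path's two ends. The step has a barrier of 43.8 kcal/mol and a reaction energy of -20.4 kcal/mol. The saddle point in numbers: C2-C8 1.79 Å (bond order 0.55) and C2-N7 1.85 Å (bond order 0.45). There the two forming and breaking bonds have come 54% of their way on the mean; in its class, 195 steps computed alike, the median is 61% and eight of ten lie between 53% and 62%: this step lies at the lower edge of that span, within a point of its end. Three classes, computed alike and ordered by their median reaction energies, each with that median and, behind it, the median of how far the bonds have come at its saddle points: 145 steps of the kind a 1,3-dipolar cycloaddition of an azide to an alkyne: -66.6 kcal/mol, 22%; this step's own class, 195 steps: -19.3 kcal/mol, 61%; 34 steps of the kind a [2+2] cycloreversion of a beta-lactam to an alkene and an isocyanate: +13.8 kcal/mol, 66%. Eight of ten or more of the steps of this step's class keep within 8 points of its median; allow for as much on a next step of the class.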